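The first thought on seeing the structures goes to the two drawings side by side: `CC(=O)N[c:9]1[cH:2][cH:6][c:4]([O:11][CH2:1][CH:12]=[CH2:7])[cH:5][cH:3]1>>CC(=O)N[C:9]1=[CH:2][C@@H:6]([CH2:7][CH:12]=[CH2:1])[C:4](=[O:11])[CH:5]=[CH:3]1`. As drawn, from left to right, this step is a Claisen-type [3,3]-sigmatropic rearrangement of an allyl vinyl or allyl aryl ether, sulfide or amine. On the left stands a six-membered carbon ring with O11 on C4 and the acetamide nitrogen on C9, across the ring from it. O11 carries the allyl chain of C1, C12 and C7, with the double bond between C12 and C7. On the right the chain is bonded to C6, a ring neighbour of C4, through C7. C6-C7 forms and O11-C1 breaks. C4-O11 rises to a double bond, C12-C7 drops to a single bond and C1-C12 rises to a double bond. C7 becomes a methylene group between C6 and C12, and C1 becomes the methylene end of the chain. C6 now bears one hydrogen and the chain. The ring on the right holds a ketone at C4 and the double bonds C2-C9 and C3-C5. The nitrogen stays on C9, and the acetyl group is untouched.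

From these drawings the forecaster reasoned that giving up the benzene ring would be the main expense of the step. It thought that this cost would be paid largely at the saddle point and would stay unrecovered in the product. The forecaster argued that the acetamido group should act as a mild donor and trim the barrier a little. For the geometry, the forecaster reasoned that carbon-oxygen cleavage would run ahead of carbon-carbon bond formation. O11-C1 should be strongly stretched at the saddle point, and C6-C7 should still be long there. The forecaster judged that this advanced cleavage and the energy cost of the step would push the saddle point toward the product, so its position should be late.

Energies come next. The setting, unless another is named: electronic energy, ωB97M-V/def2-TZVP//B3LYP-D3(BJ)/def2-SVP, the gas phase, with a barrier measured from the reactant at its lowest located minimum. Between the two ends of the step the calculation places a reaction energy of 9.8 kcal/mol at ωB97M-V/def2-TZVP//B3LYP-D3(BJ)/def2-SVP in the gas phase, in electronic energy, between the reactant and the product, each at its lowest located minimum. The saddle point stands at a 39.6 kcal/mol barrier at ωB97M-V/def2-TZVP//B3LYP-D3(BJ)/def2-SVP in the gas phase, in electronic energy, above the reactant at its lowest located minimum. The blind forecast of 32.0 kcal/mol for the barrier in electronic energy above the reactant at its lowest located minimum at ωB97M-V/def2-TZVP//B3LYP-D3(BJ)/def2-SVP in the gas phase came out 7.6 kcal/mol too low.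

Now the two bonds named in the drawing. The carbon-oxygen bond begins with O11-C1 at 1.42 Å at the reactant end of the path. At the saddle point the optimised structure has O11-C1 at 2.15 Å at the transition state. The forecast of 1.95 Å for O11-C1 came out 0.20 Å too short. For the carbon-carbon bond the same structure has C6-C7 at 2.22 Å. The forecast of 2.20 Å for C6-C7 came out 0.02 Å too short, which counts as a hit. The finished bond stands at C6-C7 at 1.57 Å at the product end of the path. At the saddle point the ring of the six atoms C6, C4, O11, C1, C12 and C7 lies roughly as in the chair form of cyclohexane.

The bond orders are of Wiberg's kind, in the IAO basis and the charges are IAO charges, at B3LYP-D3(BJ)/def2-SVP. Around the oxygen and the allyl chain the saddle point has a bond order of 1.46 for C4-O11 at the transition state, a bond order of 1.52 for C1-C12 and a bond order of 1.42 for C12-C7. In the carbon ring stand a bond order of 1.17 for C6-C4, a bond order of 1.27 for C6-C2 and a bond order of 1.17 for C4-C5. Toward the acetamide end the ring has a bond order of 1.49 for C2-C9 and a bond order of 1.62 for C3-C5. The oxygen shows a charge of -0.33 e on O11 at the reactant end of the path and a charge of -0.45 e on O11 at the transition state. Its former partner shows a charge of -0.04 e on C1 at the reactant end of the path and a charge of -0.16 e on C1 at the transition state.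

How far have the two named bonds come? The saddle point has a bond order of 0.36 for C6-C7 and a bond order of 0.28 for O11-C1. C6-C7 stands at 38% of its change in bond order, and O11-C1 stands at 71% of its change in bond order. The two forming and breaking bonds have made 54% of their change in bond order on average. At the transition state, O11-C1 is further along than C6-C7. Along the path the bonds change in one stage. The pair runs with a synchronicity of 0.70 at the transition state. As for the position of the saddle point on the path, the blind forecast that the transition state would be late does not hold: the saddle point is central.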